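I have a diazo compound and vinyl acetate on the page: what does the drawing tell me about this step, bond by bond, and what do two calculations make of it?

Start with the drawing, `CC[C:3](C)=[N+:7]=[N-:4].CC(=O)O[CH:6]=[CH2:1]>>CC[C@@:3]1(C)[N:7]=[N:4][CH2:1][C@@H:6]1OC(C)=O`. C3 carries an ethyl group and a methyl group, and C6 carries the oxygen of the acetate ester and one hydrogen; its neighbour C1 is a methylene end. As drawn, from left to right, this step is a 1,3-dipolar cycloaddition of a diazo compound to an alkene.

On the left stand two molecules. The diazo compound `CC[C:3](C)=[N+:7]=[N-:4]` has C3 doubly bonded to N7, which is doubly bonded to the terminal N4; N7 bears the formal positive charge and N4 the formal negative one. Vinyl acetate `[CH2:1]=[CH:6]OC(C)=O` has its carbon-carbon double bond between C6 and C1. On the right stands one molecule, `CC[C@@:3]1(C)[N:7]=[N:4][CH2:1][C@@H:6]1OC(C)=O`, with no formal charges. Its five-membered ring runs from C3 through N7, N4, C1 and C6 back to C3, with a double bond between N7 and N4.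

C3-C6 is a new bond, and N4-C1 is a new bond. Between the two sides, no pair of bonded atoms comes apart. C3-N7 drops to a single bond, and C6-C1 drops to a single bond. In the product, C3 has four single bonds, to the ethyl carbon, the methyl carbon, N7 and C6, while C6 is bonded to C3, C1, the ester oxygen and hydrogen; the drawing gives both centres a defined configuration.

Each reaction energy is taken between the separate, relaxed molecules of the two sides; both levels are run on one set of geometries, from B3LYP-D3(BJ)/def2-SVP; electronic energies in the gas phase are used throughout. This step's reaction energy is -28.0 kcal/mol at B3LYP/def2-SVP and -37.1 kcal/mol at B3LYP-D3(BJ)/def2-SVP, a shift of -9.1 kcal/mol. Among the 719 steps counted for this class, the same change of level shifts the reaction energy by -7.8 kcal/mol in the median, by -9.7 kcal/mol to -6.3 kcal/mol in eight of ten; this step, one of those counted, lies inside that span. For a further step in this class, the class's rule gives its reaction energy at B3LYP-D3(BJ)/def2-SVP as the one at B3LYP/def2-SVP less 7.8 kcal/mol; the margin is 1.9 kcal/mol (how far the span above reaches from its median); the margin is on the shift between the two levels alone, not on how accurate either level is. For this step the rule yields -28.0 kcal/mol less 7.8 kcal/mol, that is -35.8 kcal/mol, where B3LYP-D3(BJ)/def2-SVP gives -37.1 kcal/mol, a gap of 1.3 kcal/mol, inside the margin. On the same geometries the more reliable ωB97M-V/def2-TZVP gives this step a reaction energy of -44.1 kcal/mol.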